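Let us put the two reactions on the board: `O=[C:7]=[N:6]C(O)O.C=[CH2:8]>>C=[CH:8][C:7](=O)[NH:6]C(O)O` and `C=[CH2:8].[H]/N=C(/N)[N:6]=[C:7]=O>>[H]/N=C(/N)[NH:6][C:7](=O)[CH:8]=C`. The dihydroxymethyl member has on N6 a saturated carbon bearing two hydroxyl groups. The carbamimidoyl member has on N6 a carbon bearing two nitrogens. C7 sits next to N6 and bears the oxygen, and ethylene supplies C8 and H8. We read off the drawing that C7-C8 forms, N6-H8 forms, C8-H8 breaks, and N6-C7 drops to a single bond. The reacting atoms form a ring of four atoms, and the group we change stands directly on N6, one of those four.

What might that change do? The forecaster reasoned that the carbamimidoyl group would draw the N6 lone pair into its own pi system. That should leave N6 less available to take up H8. The forecaster expected the dihydroxymethyl group to sharpen the electrophilicity of C7 through its two oxygens. It would also leave the N6 lone pair in place. The forecaster pictured a hydroxyl hydrogen beside the oxygen on C7, with a contact that would tighten at the transition state. The forecaster concluded that the dihydroxymethyl member would have the lower barrier, and it guessed a size for the gap.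

Unless something else is named, an energy here is an electronic energy at ωB97M-V/def2-TZVP on geometries from B3LYP-D3(BJ)/def2-SVP in the gas phase, and a barrier is counted from the complex of the two partners. On the order of the two members: the blind forecast that the dihydroxymethyl member would have the lower barrier does not hold: the barrier in electronic energy above the complex of the two partners at ωB97M-V/def2-TZVP//B3LYP-D3(BJ)/def2-SVP in the gas phase for the carbamimidoyl member, 60.9 kcal/mol, is lower than that for the dihydroxymethyl member, 63.1 kcal/mol. The blind forecast of 2.5 kcal/mol for the gap by which the dihydroxymethyl member would lie below the other, both barriers taken in electronic energy above the complex of the two partners at ωB97M-V/def2-TZVP//B3LYP-D3(BJ)/def2-SVP in the gas phase, came out 4.7 kcal/mol too large. Set side by side, the barrier in electronic energy above the complex of the two partners at ωB97M-V/def2-TZVP//B3LYP-D3(BJ)/def2-SVP in the gas phase of the carbamimidoyl member lies 2.2 kcal/mol below that of the dihydroxymethyl member.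

Now we look at the two transition states. The bond orders are of Wiberg's kind, in the IAO basis and the charges are IAO charges, at B3LYP-D3(BJ)/def2-SVP. We start with N6-H8, the bond on the atom that carries the group, then C7-C8, then C8-H8. The two members are about the same in the C7-C8 distance, the N6-H8 distance, the C8-H8 distance, the charge on C8, the charge on H8 and the charge on C7, all at the transition state. On the atom that carries the group, the calculation shows -0.46 e on N6 at the transition state of the dihydroxymethyl member and -0.44 e on N6 at the transition state of the carbamimidoyl member.

How evenly do the bonds change within each member? C7-C8 is further along than N6-H8 at the transition state of the dihydroxymethyl member, and at the transition state of the dihydroxymethyl member, C8-H8 is less advanced than C7-C8. We turn to the other member. At the transition state of the carbamimidoyl member, C7-C8 is further along than N6-H8, and at the transition state of the carbamimidoyl member, C7-C8 is further along than C8-H8. Along the path, the transition state is central in both members.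

Where does each step end? We arrive at `C=CC(=O)NC(O)O` in the one case and `[H]/N=C(/N)NC(=O)C=C` in the other. Between the two ends of the path, the reaction energy in electronic energy between the minima at the two ends of the path at ωB97M-V/def2-TZVP//B3LYP-D3(BJ)/def2-SVP in the gas phase for the dihydroxymethyl member, -19.3 kcal/mol, and that for the carbamimidoyl member, -18.7 kcal/mol, are about the same.

We can also write on the board a barrier of 60.4 kcal/mol in electronic energy above the complex of the two partners at B3LYP-D3(BJ)/def2-SVP in the gas phase for the dihydroxymethyl member, beside a barrier of 57.1 kcal/mol in electronic energy above the complex of the two partners at B3LYP-D3(BJ)/def2-SVP in the gas phase for the carbamimidoyl member.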